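`C[C:7](=[CH2:9])/[C:4](O)=[N:2]/N`

A: One new bond has to be made, C9-N2, between the methylene end and the imine nitrogen of `C[C:7](=[CH2:9])/[C:4](O)=[N:2]/N`. Nothing is broken outright. C7-C9 drops to a single bond, C4-C7 rises to a double bond, and C4-N2 drops to a single bond.

B: So the chain N2, C4, C7, C9 closes on itself, and the product `C[C:7]1=[C:4](O)[N:2](N)[CH2:9]1` is a four-membered ring. N2 keeps its amino group, C4 its hydroxyl group, C7 its methyl group.

A: Yes. At the saddle point the reacting atoms form a ring of four atoms. The saddle point and the minima on both sides of it were optimised at B3LYP-D3(BJ)/def2-SVP in the gas phase; every other level is a single point on those structures.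

B: Then my questions are these. How high is the climb to that ring? How much does the number move when the level changes? What does the dispersion term alone do to it?

A: The convention comes before any number: unless something else is named, an energy here is an electronic energy at B3LYP-D3(BJ)/def2-SVP in the gas phase, and a barrier is counted from the minimum at the reactant end of the path.

B: Good. Begin with the dispersion term.

A: For this saddle point, at B3LYP-D3(BJ)/def2-SVP, in electronic energy, the D3(BJ) dispersion term moves the barrier, counted from the minimum at the reactant end of the path, by 0.3 kcal/mol, which counts as about the same.

B: And the change to the other level, with its own basis set?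

A: There, set against B3LYP-D3(BJ)/def2-SVP, M06-2X/def2-TZVP//B3LYP-D3(BJ)/def2-SVP raises the barrier, counted from the minimum at the reactant end of the path, by 3.1 kcal/mol, both in electronic energy in the gas phase.

B: Now the barriers themselves, in the same order of levels.

A: For the closure of this ring, keeping the structures of the saddle point and of the minima on both sides as B3LYP-D3(BJ)/def2-SVP gave them, the barrier in electronic energy above the minimum at the reactant end of the path in the gas phase is 45.4 kcal/mol at B3LYP-D3(BJ)/def2-SVP, 45.1 kcal/mol at B3LYP/def2-SVP and 48.5 kcal/mol at M06-2X/def2-TZVP.

B: And where does the ring lie against the open chain? Take the geometry's own level as the starting point.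

A: The calculation finds a 26.7 kcal/mol reaction energy in electronic energy between the minima at the two ends of the path at B3LYP-D3(BJ)/def2-SVP in the gas phase.

B: With the dispersion term removed?

A: That single point yields a 26.1 kcal/mol reaction energy in electronic energy between the minima at the two ends of the path at B3LYP/def2-SVP//B3LYP-D3(BJ)/def2-SVP in the gas phase.

B: And the remaining level?

A: It comes out with a 25.1 kcal/mol reaction energy in electronic energy between the minima at the two ends of the path at M06-2X/def2-TZVP//B3LYP-D3(BJ)/def2-SVP in the gas phase.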